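The six-membered ring of `O=[C:5]1[CH2:7][C:9](c2cccc(Cl)c2)=[C:4](Cl)[CH2:1][O:6]1` carries its substituents on and next to the reacting atoms. C9 bears a chlorophenyl group and is joined by the ring double bond to C4, which bears a chlorine atom. C5 is the carbonyl carbon, bonded to the ring oxygen O6 and to the methylene carbon C7. The second methylene carbon, C1, links C4 to O6. The step as drawn is `O=[C:5]1[CH2:7][C:9](c2cccc(Cl)c2)=[C:4](Cl)[CH2:1][O:6]1>>O=[C:5]=[O:6].Clc1cccc([C:9](=[CH2:7])[C:4](Cl)=[CH2:1])c1`. The step drawn here, read from left to right, is a retro-hetero-Diels-Alder loss of carbon dioxide from a 3,6-dihydro-2-pyranone to a diene.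

Two bonds break, C7-C5 and C1-O6. C7-C9, C4-C1 and O6-C5 each rise to a double bond, and C9-C4 drops to a single bond. The saddle point of this change and the minima on both sides were optimised at B3LYP-D3(BJ)/def2-SVP; PBE0-D3(BJ)/def2-TZVP and ωB97X-D/6-311+G(d,p) enter as single points on those geometries. What does going from the geometry's own level to each of the other two do to the barrier? How high is the barrier at each level? What follows is electronic energy at B3LYP-D3(BJ)/def2-SVP in the gas phase wherever nothing else is named, with each barrier counted from the reactant at its lowest located minimum.

Starting with the shifts, in electronic energy in the gas phase, the change from B3LYP-D3(BJ)/def2-SVP to PBE0-D3(BJ)/def2-TZVP//B3LYP-D3(BJ)/def2-SVP raises the barrier, counted from the reactant at its lowest located minimum, by 3.2 kcal/mol. Turning to the second single-point level for this saddle point, in electronic energy in the gas phase, the change from B3LYP-D3(BJ)/def2-SVP to ωB97X-D/6-311+G(d,p)//B3LYP-D3(BJ)/def2-SVP raises the barrier, counted from the reactant at its lowest located minimum, by 4.0 kcal/mol. As for the barriers themselves, the barrier in electronic energy above the reactant at its lowest located minimum in the gas phase, always with the saddle point and the minima on both sides as optimised at B3LYP-D3(BJ)/def2-SVP, comes to 39.4 kcal/mol at B3LYP-D3(BJ)/def2-SVP, 42.7 kcal/mol at PBE0-D3(BJ)/def2-TZVP and 43.4 kcal/mol at ωB97X-D/6-311+G(d,p).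

A further question concerns the far side of the step, where `O=C=O` and the diene `C=C(Cl)C(=C)c1cccc(Cl)c1` stand apart as separate molecules. Where do they lie with respect to the reactant? At the level of the geometry, the calculation gives a reaction energy in electronic energy between the separate, relaxed molecules of the two sides at B3LYP-D3(BJ)/def2-SVP in the gas phase that comes to 3.0 kcal/mol. Next comes a reaction energy in electronic energy between the separate, relaxed molecules of the two sides at PBE0-D3(BJ)/def2-TZVP//B3LYP-D3(BJ)/def2-SVP in the gas phase that comes to 4.7 kcal/mol. The remaining single point yields a reaction energy in electronic energy between the separate, relaxed molecules of the two sides at ωB97X-D/6-311+G(d,p)//B3LYP-D3(BJ)/def2-SVP in the gas phase that comes to -0.1 kcal/mol.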